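What happens, bond by bond and in energy, in the step `COCc1ccc[n:4]c1.C=CC[CH2:2][Cl:9]>>C=CC[CH2:2][n+:4]1cccc(COC)c1.[Cl-:9]`? The answer starts from the two structures. In `COCc1ccc[n:4]c1` the reacting atom is the ring nitrogen N4, which carries no substituent, and the methoxymethyl group stands on the ring carbon meta to it. In `C=CC[CH2:2][Cl:9]` the reacting atom C2 is a methylene carbon that bears Cl9, and the next carbon along the chain is a second methylene, which joins the vinyl group. N4-C2 forms and C2-Cl9 breaks, so the ring nitrogen ends up with a formal positive charge and Cl9 leaves as chloride. As drawn, from left to right, this step is a Menshutkin-type alkylation of an azine at nitrogen by an alkyl halide.

From the structures the forecaster expected N4 to attack C2 from the back side as Cl9 leaves. The forecaster reasoned that bond making and bond breaking would be coupled through a single transition state, with no intermediate on the path. The forecaster thought that the methoxymethyl group would leave the nitrogen nearly its usual nucleophilicity. It expected C2 to behave like the carbon of an ordinary primary alkyl chloride. The forecaster judged chloride to be a poor leaving group, and it reasoned that this would add to the barrier. It argued that the polar continuum should help the separating charges, but that creating charge from a neutral complex should still cost energy. The forecaster assumed that the reaction would be uphill or near thermoneutral in electronic energy. The forecaster concluded that the transition state would be late. The forecaster expected C2-Cl9 to change before N4-C2.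

Now to the calculation: unless something else is named, an energy here is an electronic energy at B3LYP-D3(BJ)/ma-def2-SVP (with p functions on hydrogen) in a conductor-like polarizable continuum model of acetonitrile, and a barrier is counted from the complex of the two partners; the geometries were optimised in that medium too. By bond order is meant the Wiberg bond order in the IAO basis.

In how many stages does the path run? The blind forecast that the path would run in one stage holds: along the path the bonds change in one stage.

On the climb, N4-C2 and C2-Cl9 are the bonds to look at. At 26% of the stretch of the path in which the bonds change the electronic energy at B3LYP-D3(BJ)/ma-def2-SVP (with p functions on hydrogen) in a conductor-like polarizable continuum model of acetonitrile is 15.1 kcal/mol above the complex of the two partners, with N4-C2 at 2.38 Å (bond order 0.14), C2-Cl9 at 2.16 Å (0.68).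

Where does the transition state lie? The transition state comes at 40% of the stretch of the path in which the bonds change. The blind forecast that the transition state would be late does not hold: judged by how far the bond changes have come at the transition state, 39% on average (under 40% early, over 60% late), the transition state is early; the per cent of the stretch says where it lies on the way, which is another measure.

How do N4-C2 and C2-Cl9 stand there? At 40% of the stretch of the path in which the bonds change the electronic energy at B3LYP-D3(BJ)/ma-def2-SVP (with p functions on hydrogen) in a conductor-like polarizable continuum model of acetonitrile is 16.9 kcal/mol above the complex of the two partners, with N4-C2 at 2.24 Å (bond order 0.27), C2-Cl9 at 2.31 Å (0.50).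

How high is the barrier? The calculation gives a 22.9 kcal/mol barrier in electronic energy above the complex of the two partners at ωB97M-V/def2-TZVP//B3LYP-D3(BJ)/ma-def2-SVP (with p functions on hydrogen) in a conductor-like polarizable continuum model of acetonitrile. Beside it stands a 16.9 kcal/mol barrier in electronic energy above the complex of the two partners at B3LYP-D3(BJ)/ma-def2-SVP (with p functions on hydrogen) in a conductor-like polarizable continuum model of acetonitrile. The blind forecast of 25.0 kcal/mol for the barrier in electronic energy above the complex of the two partners at B3LYP-D3(BJ)/ma-def2-SVP (with p functions on hydrogen) in a conductor-like polarizable continuum model of acetonitrile was 8.1 kcal/mol too high.

Do the two bonds change together or one after the other? The blind forecast that C2-Cl9 would change before N4-C2 along the path has the numbers leaning in its favour: they put C2-Cl9 ahead, though not by enough on every measure for a firm call.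

On the descent, N4-C2 and C2-Cl9 are again the bonds to look at. At 97% of the stretch of the path in which the bonds change the electronic energy at B3LYP-D3(BJ)/ma-def2-SVP (with p functions on hydrogen) in a conductor-like polarizable continuum model of acetonitrile is 8.7 kcal/mol below the complex of the two partners, with N4-C2 at 1.64 Å (bond order 0.84), C2-Cl9 at 2.89 Å (0.04). At 97% of that stretch the path is not yet at its end: the energy there lies 15.0 kcal/mol above the minimum at the product end of the path. The step has a reaction energy of -23.7 kcal/mol in electronic energy between the minima at the two ends of the path at B3LYP-D3(BJ)/ma-def2-SVP (with p functions on hydrogen) in a conductor-like polarizable continuum model of acetonitrile. The blind forecast that the reaction would be uphill or near thermoneutral does not hold at this level: the step is downhill.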